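I start with the two partners, `C[C:5]#[CH:6]` and `C[O:4][CH2:1]C`. C5 carries a methyl group. C6 carries a single hydrogen and ends the triple bond. O4 sits between a methyl group and C1. C1 is the methylene end of an ethyl group. The step ends in `C/[C:5](=[CH:6]/[O:4]C)[CH2:1]C`. I read off what must happen. C1-C5 forms. O4-C6 forms. C1-O4 breaks. C5-C6 drops to a double bond. The ethyl group moves from O4 to C5, and O4 with its methyl group lands on C6. C1, O4, C6 and C5 are the reacting atoms, and they form a ring of four atoms at the transition state.

What would one expect from these structures alone? The forecaster reasoned that the first contact would be O4 reaching toward the terminal carbon C6. It thought C1-O4 would loosen only once O4 had begun bonding to C6. It expected O4-C6 to change earlier along the path than C1-O4. The forecaster reasoned that all three bond changes would have to be advanced at once in a single four-center arrangement. It expected the transition state near the middle of the path. It expected one continuous stage through one transition state. The forecaster thought that neutral closed-shell partners would face a barrier in the range of forbidden four-center exchanges.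

Now I turn to the calculation. Barriers are counted from the complex of the two partners; unless something else is named they are given in electronic energy, in the gas phase, at B3LYP-D3(BJ)/def2-SVP. By bond order is meant the Wiberg bond order in the IAO basis.

I fix on O4 and C6: 25% into the stretch of the path in which the bonds change, the electronic energy at B3LYP-D3(BJ)/def2-SVP in the gas phase stands at 57.2 kcal/mol above the complex of the two partners; C1-C5 is 2.68 Å long (bond order 0.04), O4-C6 is 1.66 Å long (0.52), C1-O4 is 1.50 Å long (0.86).

Where does the transition state lie? The transition state comes at 51% of the stretch of the path in which the bonds change. The blind forecast that the transition state would be central holds: the three forming and breaking bonds have made 58% of their change in bond order at the transition state, on average: by that measure (under 40% early, over 60% late) it is central; where it lies on the way, in per cent of the stretch, is another measure.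

How high does the path go there? The calculation gives a barrier of 79.7 kcal/mol in electronic energy above the complex of the two partners at ωB97M-V/def2-TZVP//B3LYP-D3(BJ)/def2-SVP in the gas phase. The path itself has a barrier of 74.3 kcal/mol in electronic energy above the complex of the two partners at B3LYP-D3(BJ)/def2-SVP in the gas phase. The blind forecast of 60.0 kcal/mol for the barrier in electronic energy above the complex of the two partners at B3LYP-D3(BJ)/def2-SVP in the gas phase lies 14.3 kcal/mol under the calculated value.

Do the bonds change together or one after the other? Along the path C1-C5 lags behind O4-C6. O4-C6 reaches half of its change at 26% of the stretch of the path in which the bonds change; C1-C5 reaches half of its change at 57% of that stretch. Concerning the sequence, the blind forecast that O4-C6 would change before C1-O4 along the path has the numbers leaning in its favor: they put O4-C6 ahead, though not by enough on every measure for a firm call. On the shape of the path, the forecast that the path would run in one stage holds: the path runs in one stage.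

I turn to C1 and C5: 76% into the stretch of the path in which the bonds change, the electronic energy at B3LYP-D3(BJ)/def2-SVP in the gas phase stands at 52.4 kcal/mol above the complex of the two partners; C1-C5 is 2.34 Å long (bond order 0.77), O4-C6 is 1.37 Å long (0.98), C1-O4 is 2.30 Å long (0.06). The point at 76% of that stretch is not the path's end: its energy stands 90.7 kcal/mol above the minimum at the product end of the path. The step comes with a -38.3 kcal/mol reaction energy in electronic energy between the minima at the two ends of the path at B3LYP-D3(BJ)/def2-SVP in the gas phase.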